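`O=[C:5]=[CH:4]Cl.CO[C:6](OC)=[CH2:2]>>CO[C:6]1(OC)[C:5](=O)[C@H:4](Cl)[CH2:2]1`

On the reactant side stand two separate molecules: a ketene with a chlorine on its outer carbon, and an alkene whose inner carbon carries two methoxy groups and whose other end is a methylene group. Partner A is `O=[C:5]=[CH:4]Cl`, which bears C4 and C5, and partner B is `[CH2:2]=[C:6](OC)OC`, which bears C2 and C6. The product is a four-membered ring, a cyclobutanone. Two bonds form, C4-C2 and C5-C6. At the reactant end of the path the two partners lie side by side in one complex.

Reactant end of the path, transition state, product end: in that order, the Wiberg orders (IAO basis, at B3LYP-D3(BJ)/def2-SVP) of the bonds that change: C4-C2 0.00, 0.32, 0.98; C5-C6 0.01, 0.57, 0.87; C4-C5 1.69, 1.32, 0.92; C6-C2 1.70, 1.16, 0.94.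

C5-C6 joins the carbonyl carbon of partner A to the carbon of partner B that holds the two methoxy groups, and C4-C2 joins the chlorine-bearing carbon to the methylene carbon. In the calculation, at the transition state C5-C6, which forms, has gone through 65% of its change in bond order, the most among the bonds that form or break, and C4-C2, which forms, through 33%, the least.

In e, and once more in the order reactant end of the path, transition state, product end, the labelled atoms bear these IAO charges, at B3LYP-D3(BJ)/def2-SVP: C4 -0.37, -0.24, -0.16; C5 0.42, 0.28, 0.33; C6 0.39, 0.37, 0.35; C2 -0.48, -0.25, -0.27.

C5 is the middle carbon of the ketene, doubly bonded to oxygen on one side and to C4 on the other. The computed charges show that on the way to the transition state C5 has become more negative by 0.14 e: the largest such shift among the labelled atoms.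

C2 is the methylene carbon of partner B, with two hydrogens and the double bond to C6 as its only neighbours in the drawing. For this atom, on the way to the transition state C2 has become more positive by 0.23 e: the largest such shift among the labelled atoms.

Partner B consists of C2, C6 and the two methoxy groups on C6. By the atomic charges of that whole molecule, partner B as a whole bears a net charge of +0.22 e at the transition state: it has given up that much negative charge to the other partner.

Added up over the changing bonds that end at one atom, the Wiberg orders at the reactant end of the path, at the transition state and at the product end come to: C5 (C5-C6 and C4-C5): 1.70, 1.89, 1.79, highest at the transition state; C2 (C4-C2 and C6-C2): 1.70, 1.48, 1.92, lowest at the transition state.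

Closing the ring through C5-C6 and C4-C2 meets a barrier of 25.4 kcal/mol in electronic energy above the separated molecules at ωB97M-V/def2-TZVP//B3LYP-D3(BJ)/def2-SVP in the gas phase.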